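On seeing the structures the forecaster thought first of the two partners in this reaction: `Cc1n[c:8]([O-:9])c(C=O)c2c1C[C@H](c1ccncc1)CC2.C[CH2:6][Br:4]>>Cc1n[c:8]([O:9][CH2:6]C)c(C=O)c2c1C[C@H](c1ccncc1)CC2.[Br-:4]`. The drawing shows a displacement of halide from an alkyl halide by an aryloxide. In the drawing, O9-C6 forms and C6-Br4 breaks.

How willing is the attacking oxygen? The forecaster reasoned that the charge on O9 would spread into the ring nitrogen next to C8. It reasoned that the neighbouring formyl group would accept charge too. The forecaster concluded that O9 would be far less eager than a simple alkoxide, and less eager even than plain phenoxide. The pyridyl-bearing saturated ring was thought to be too remote to add more than a little polarisability.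

What does the other partner add to the cost? The forecaster judged that the methyl group on C6 would bring a penalty compared with a methyl halide. It reasoned that the attraction between the partners would give no help, so that the whole climb would remain. The forecaster argued that charge would have to move from a delocalised anion onto a more concentrated bromide. A barrier above that of a localised alkoxide was expected on those counts.

What should the transition state look like? The forecaster expected it to be fairly central, perhaps leaning toward the product given the weak nucleophile. It expected C6-Br4 to be stretched and O9-C6 to be partly formed.

The source of geometries and energies is the neural network potential OrbMol v2. The zero is the complex of the two partners, the scale gas-phase free energy (298 K, 1 atm, low modes after Grimme), unless said otherwise.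

How high is the barrier? For this step the calculation finds a barrier that comes to 17.5 kcal/mol. The blind forecast of 19.0 kcal/mol for the barrier turned out 1.5 kcal/mol too high. Only one starting conformer was followed.

How long is the new bond? The product has O9-C6 measuring 1.46 Å at the product end of the path. The saddle point carries O9-C6 measuring 2.05 Å at the transition state; the forecast of 2.02 Å for O9-C6 turned out 0.03 Å too short.

How much bonding does that saddle point hold around O9? Bond orders (Wiberg) and charges are from GFN2-xTB. The optimised structure has an O9-C6 bond order of 0.30 at the transition state and a C8-O9 bond order of 1.42.

That leaves the bond that breaks, C6-Br4. The reactant has C6-Br4 measuring 1.98 Å at the reactant end of the path. The saddle point shows a C6-Br4 bond order of 0.53 at the transition state. Its geometry gives C6-Br4 measuring 2.47 Å at the transition state. The forecast of 2.40 Å for C6-Br4 turned out 0.07 Å too short. The potential was trained to reproduce ωB97M-V/def2-TZVPD.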